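Here is the problem as it is set. Take the reaction `C[C:9](NN)=[CH2:7].C[CH2:6][NH:1]N>>C[C:9](NN)([CH2:7][CH2:6]C)[NH:1]N`, in which `CCNN` adds to the alkene `C=C(C)NN` and gives one product, `CCCC(C)(NN)NN`. How high is the barrier, and where between reactants and product does the transition state lie? The energies are electronic energies at B3LYP-D3/TZVP in the gas phase, each side as the set optimised it, each molecule on its own: the energies and the saddle point come from the RGD1 data set, which assigned the saddle point to this reaction with a trained classifier and reports no path followed from it at a DFT level. Ours are the bond orders (Wiberg, IAO basis) and the IAO charges, at B3LYP-D3(BJ)/def2-SVP on the set's geometries.

You read the drawn structures before anything else. In the reactants C6 is bonded to N1, and C9 and C7 share a double bond. In the product, C6-C7 is a new bond and N1-C9 is a new bond, while C6-N1 is lost. The reacting atoms C6, N1, C9 and C7 make a ring of four atoms at the transition state.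

What would you say about the height with no computer at hand? The forecaster reasoned that putting a plain sigma bond into a pi bond in a four-centre arrangement should be electronically unfavourable. It reasoned that the saturated carbon would have poor overlap while carrying its own substituents. The forecaster thought that the hydrazinyl group on the alkene could ease the cost by stabilising positive charge. A very high barrier was expected on balance.

And the geometry? The forecaster argued that the ethyl carbon should be largely released from nitrogen before it could bind its new partner, so that this bond would be strongly stretched. It reasoned that the donor-stabilised carbon would have little need for early bonding to nitrogen, so that this contact should stay long.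

Now the computed energies. The climb comes out as a barrier of 78.3 kcal/mol above the separate reactants. On that height: the blind forecast of 85.0 kcal/mol for the barrier was 6.7 kcal/mol too high. The two sides are separated by a -22.3 kcal/mol reaction energy. For the way back the calculation has a 100.6 kcal/mol reverse barrier above the product.

How do the three bonds stand at the saddle point? The optimised structure has lengths of 2.53 Å for C6-C7 and 1.56 Å for N1-C9 and 2.04 Å for C6-N1 at the transition state. The forecast of 2.40 Å for N1-C9 was 0.84 Å too long. For the breaking bond, the forecast of 2.20 Å for C6-N1 was 0.16 Å too long. How far has each bond come? In shares of bond order, N1-C9 stands at 84% of its change in bond order, and C6-N1 stands at 57% of its change in bond order. For the carbon-carbon contact, C6-C7 stands at 41% of its change in bond order. As for the second thing asked, this is a late transition state.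

Answer: a barrier of 78.3 kcal/mol above the separate reactants at B3LYP-D3/TZVP; a late transition state.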